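Which bonds change in `[H]/N=C(/C)[N@@H+:5]([O-:1])[CH2:9]O>>[H]/N=C(/C)[NH:5][O:1][CH2:9]O`, and how high is the barrier of this step?

What changes in this step is this: a carbon-oxygen bond forms and a carbon-nitrogen bond breaks; the class of this step holds steps that start from one molecule, taken from a public data set and computed anew, that share one pattern of such changes with it. The class takes in which changing bonds share an atom and leaves out all else in a structure; in size the members go up to 10 non-hydrogen atoms.

C9-O1 has to form and C9-N5 has to break, and the two bonds share the carbon C9. In the reactant, N5 is a nitrogen with a formal positive charge. It carries four substituents: one hydrogen, the oxygen O1, the methylene carbon C9 and the carbon of an imine unit. O1 bears a formal negative charge and is bonded to N5 alone, and the reactant is an amine oxide with its two opposite charges on bonded atoms. C9 carries two hydrogens and a hydroxyl group, and together with them it makes up a hydroxymethyl group. The imine carbon on N5 bears a methyl group and a double bond to a nitrogen with one hydrogen. The molecule as a whole is neutral, and no second molecule takes part: the hydroxymethyl group passes from N5 to O1. New in the product is the link between O1 and C9: O1 now has two single bonds and no formal charge, N5 is a neutral nitrogen with three substituents, and C9 bears O1 in place of N5.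

Both barriers are electronic energies in the gas phase, counted from the minimum at the reactant end of the path, on geometries from B3LYP-D3(BJ)/def2-SVP. This step's barrier reads 53.0 kcal/mol at M06-2X/def2-TZVP and 50.3 kcal/mol at ωB97M-V/def2-TZVP, a move by -2.7 kcal/mol. That move has a median of -2.1 kcal/mol in its class (145 steps computed alike) and runs from -3.2 kcal/mol to +0.1 kcal/mol in eight of ten: this step lies inside that span. The class moves by -2.1 kcal/mol in the median, by less than its allowance; on a single step the median may help or not; for a next step computed alike expect the barrier at ωB97M-V/def2-TZVP within 2.2 kcal/mol of its barrier at M06-2X/def2-TZVP plus the class's median: eight of ten or more of the counted steps lay inside. Taken as it is, this step's barrier at M06-2X/def2-TZVP misses the one at ωB97M-V/def2-TZVP by 2.7 kcal/mol; adding the median gives 50.9 kcal/mol and leaves 0.6 kcal/mol: within the allowance. The 145 steps counted include this step.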